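Start with what sits on the reacting atoms. In `CO[CH:5]=[C:1]=O`, methoxyketene, C5 carries a methoxy group and one hydrogen and is double-bonded to C1, the central carbon of the ketene. C1 carries only its ketene oxygen, which takes part in none of the bond changes. The partner, `COC(C)=[C:9]=[O:8]`, is also a ketene, methoxy(methyl)ketene. O8 is its ketene oxygen and C9 its central carbon, and C9 has no substituent of its own. Next to C9, on the other carbon of the ketene unit, sit a methoxy group and a methyl group. That carbon takes part in no bond change. So the reacting atoms are the terminal carbon and the central carbon of methoxyketene, and the central carbon and the oxygen of its partner.

In this step C5-C9 forms and C1-O8 forms, so two new bonds link the two molecules. In the same step C5-C1 drops to a single bond and C9-O8 drops to a single bond. All the atoms of both partners end up in `CO/C(C)=[C:9]1\[C@@H:5](OC)[C:1](=O)[O:8]1`.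

The product holds a four-membered ring of three carbons and one oxygen. The ring runs C9, C5, C1, O8 and back to C9. C5 is now a ring carbon with its methoxy group and its hydrogen, and it is drawn as a stereocentre. C1 keeps its oxygen as a carbonyl group outside the ring and is joined to the ring oxygen O8. C9 stands between O8 and C5 and keeps its double bond to the carbon outside the ring. That carbon still holds the methoxy and methyl groups, so they end up on an exocyclic alkene, one atom off the ring.

For this reaction's class there is a card, counted over 30 reactions that we computed ourselves; as drawn, each is a [2+2] cycloaddition of two ketenes to a 4-alkylidene beta-lactone (the diketene type), and each has a path that joins its two ends; all of them pair ketene or a monosubstituted ketene with a disubstituted ketene, and have 11 to 14 non-hydrogen atoms in all. The level is ωB97M-V/def2-TZVP//B3LYP-D3(BJ)/def2-SVP in the gas phase, the energies are electronic, and a barrier counts from the separated molecules. The card's barriers have a median of 16.6 kcal/mol; eight of ten lie between 10.9 kcal/mol and 21.1 kcal/mol. As an estimate for a member left out, the median of the others has a mean absolute error of 3.7 kcal/mol; for 33% of the members it lies within two kcal/mol. The card's estimate for this reaction, made without it, comes to 16.7 kcal/mol. Computed for this reaction itself, the barrier is 8.4 kcal/mol. Among the card's barriers this one lies under the lower end of the span that holds eight of ten. The estimate is 8.3 kcal/mol too high; this miss is larger than the card's mean error, 3.7 kcal/mol. At the saddle point, for C5-C9 eight of ten of the card's reactions have 1.65 Å to 2.11 Å, the card estimates 1.90 Å, and the calculation gives 2.04 Å; for C1-O8 eight of ten of the card's reactions have 2.09 Å to 2.48 Å, the card estimates 2.41 Å, and the calculation gives 2.35 Å. Judged by how far the bond changes have come, the transition state is early.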